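`C[C@@:5]1(c2ccc(Cl)cc2)[CH:3]=[CH:9][CH2:2][S:6]1(=O)=O`

Two groups beyond the ring sit on C5 in `C[C@@:5]1(c2ccc(Cl)cc2)[CH:3]=[CH:9][CH2:2][S:6]1(=O)=O>>C/[C:5](c1ccc(Cl)cc1)=[CH:3]\[CH:9]=[CH2:2].O=[S:6]=O`: a methyl group and a para-chlorophenyl group. The step drawn here, read from left to right, is a cheletropic loss of sulfur dioxide from a 3-sulfolene to a diene. The reactant, `C[C@@:5]1(c2ccc(Cl)cc2)[CH:3]=[CH:9][CH2:2][S:6]1(=O)=O`, is a cyclic sulfone with a five-membered ring that runs from C5 through C3, C9, C2 and S6 back to C5. S6 carries two oxo groups and is bonded to two ring carbons, C5 and C2. C5 is quaternary: its four neighbours are the methyl group, the aryl group, C3 and S6, and it is a stereocentre as drawn. The aryl group is joined directly to C5, and its chlorine stands para to that bond. C2 is a methylene carbon bonded to C9 and S6. C3 and C9, each with one hydrogen, are joined by the one carbon-carbon double bond of the ring. Two bonds break, both at S6: C5-S6 breaks and C2-S6 breaks. S6 departs with its two oxygens as sulfur dioxide, `O=S=O`. Along the carbon chain, C3-C9 drops to a single bond, C5-C3 rises to a double bond and C9-C2 rises to a double bond. The hydrogens stay where they are drawn: one each on C3 and C9, two on C2. The organic product, `C/[C:5](c1ccc(Cl)cc1)=[CH:3]\[CH:9]=[CH2:2]`, is an open-chain diene: C5 now bears the methyl and aryl groups on its new double bond to C3, drawn with the methyl group cis to C9, and C2 is a terminal methylene end. Geometries from B3LYP-D3(BJ)/def2-SVP; on them electronic energies in the gas phase, barriers from the reactant at its lowest located minimum. Between M06-2X/def2-TZVP and ωB97M-V/def2-TZVP this step's barrier moves by +2.8 kcal/mol: from 29.5 kcal/mol to 32.3 kcal/mol. In its class, 477 steps computed alike, the same change comes to +2.1 kcal/mol in the median and to between +1.7 kcal/mol and +2.7 kcal/mol in eight of ten: this step lies over the upper end of that span. A next step of this class computed alike: its barrier at M06-2X/def2-TZVP plus the class's median, give or take 0.6 kcal/mol, is what to expect at ωB97M-V/def2-TZVP: it held in eight of ten or more of these steps. Tried on this step: 31.6 kcal/mol expected, 32.3 kcal/mol found at ωB97M-V/def2-TZVP: off by 0.7 kcal/mol, outside the allowance.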